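As drawn in `C=C(/[CH:7]=[CH:9]\O)[N:4](C)O>>C=C1[CH-:7][C@@H:9](O)[N@+:4]1(C)O`, N4 carries a methyl group and a hydroxyl group, C9 carries a hydroxyl group and one hydrogen, and C7 next to it carries one hydrogen. In this step a carbon-nitrogen bond forms and a carbon-carbon double bond becomes a single bond; the steps of its class, steps that start from one molecule, taken from a public data set and computed anew, all share this pattern of bonds between the same elements. Membership goes by the changing bonds and by which of them share an atom, not by what else the molecule bears; the largest member has 10 non-hydrogen atoms. The reactant is a single neutral open chain. Besides its two groups, N4 is bonded to an unlabelled carbon, and that carbon bears a methylene end through a double bond and is bonded to C7 through a single bond. C7 and C9 are joined by a double bond, drawn with the hydroxyl group on C9 cis to the unlabelled carbon. The step joins N4 to C9: N4-C9 forms, and C9-C7 drops to a single bond. The product holds a four-membered ring carrying an exocyclic methylene end. Its ring atoms are N4, C9, C7 and the unlabelled carbon. N4 now has four single bonds and a formal positive charge, and it is drawn as a stereocentre. C9 is a drawn stereocentre too, with its hydroxyl group and hydrogen beside N4 and C7. C7 now carries a formal negative charge. Gas phase, electronic energies, barriers from the minimum at the reactant end of the path; the geometries come from B3LYP-D3(BJ)/def2-SVP. The barrier of this step: 59.9 kcal/mol at B3LYP/def2-SVP; 59.5 kcal/mol at B3LYP-D3(BJ)/def2-SVP; the move, -0.4 kcal/mol. The 96 steps of its class computed alike show -0.4 kcal/mol in the median for that change, eight of ten between -1.3 kcal/mol and +0.4 kcal/mol: this step lies inside that span. A small median move, -0.4 kcal/mol: the allowance is what to mind; the barrier at B3LYP-D3(BJ)/def2-SVP of a next step computed alike is estimated by its barrier at B3LYP/def2-SVP with the class's median added, give or take 0.9 kcal/mol: it held in eight of ten or more of these steps. This step's own barriers, 59.9 kcal/mol at B3LYP/def2-SVP and 59.5 kcal/mol at B3LYP-D3(BJ)/def2-SVP, differ by 0.4 kcal/mol; adding the median gives 59.5 kcal/mol and leaves 0.0 kcal/mol: within the allowance. This step belongs to the 96 steps counted.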